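`O[C:6](O)=[O:3].C[CH:7](N)N`

Two hydroxyl groups sit on C6, and two amino groups and a methyl group sit on C7, in the reaction as drawn: `O[C:6](O)=[O:3].C[CH:7](N)N>>C[C:7](N)(N)[C:6](O)(O)[OH:3]`. In this step, as in every member of its class, a carbon-carbon bond forms, a hydrogen-oxygen bond forms, a carbon-hydrogen bond breaks and a carbon-oxygen double bond becomes a single bond; the members are steps that start from two molecules, all from a public data set and recomputed here. Of a structure only the changing bonds, and which of them have an atom in common, decide on membership; 10 non-hydrogen atoms is the largest member's size. The first molecule is carbonic acid: its central carbon, C6, holds three oxygens, O3 by the double bond and two hydroxyl oxygens by single bonds, and O3 is bonded to C6 alone. The second molecule is a two-carbon diamine: C7 is its substituted carbon, and the fourth substituent there is a single hydrogen, H7. Of the two reacting carbons, C6 carries a double bond and C7 has single bonds alone. Four atoms take part: C7, H7, C6 and O3. The C7-H7 bond breaks, the C7-C6 bond forms between the two molecules, the new H7-O3 bond forms on the oxygen, and C6-O3 drops to a single bond. At the saddle point these reacting atoms form a ring of four atoms, running C7, C6, O3, H7 and back to C7. The product is one molecule with a chain of three carbons: the methyl carbon, C7 and C6. C7 now carries C6 in the place of H7, and C6 carries three hydroxyl groups, O3 among them. Measured from the separated molecules, the two barriers share one level, B3LYP-D3(BJ)/def2-SVP in the gas phase, which also gave geometries and harmonic frequencies; in this class two molecules meet at the saddle point. Vibrations keep half a quantum each even at absolute zero: the zero-point energy; its change on the way to the saddle point goes into the barrier. This step's barrier is 76.4 kcal/mol in electronic energy and 73.2 kcal/mol with zero-point energy: a correction of -3.2 kcal/mol. Counted over 86 of the class's steps, the correction has a median of -2.0 kcal/mol; the middle four fifths reach from -2.9 kcal/mol to -1.0 kcal/mol; the step told here lies under that range. With only the electronic barrier of a further step in hand: take off 2.0 kcal/mol, keep 1.0 kcal/mol as margin; at least four of five counted steps lay inside. What the median correction gives here, 74.4 kcal/mol, misses the computed 73.2 kcal/mol by 1.2 kcal/mol: outside the margin.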